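`COC(=O)[N:1]=[N+:3]=[N-:2].Fc1cc(F)cc([C:7]#[CH:6])c1`

The bonds to make are N1-C7 and N2-C6, and I read them off `COC(=O)[N:1]=[N+:3]=[N-:2].Fc1cc(F)cc([C:7]#[CH:6])c1>>COC(=O)[n:1]1[n:3][n:2][cH:6][c:7]1-c1cc(F)cc(F)c1`. N1 carries the ester group. C7 carries the difluorophenyl ring, and C6 carries the hydrogen. In the product, N1, N3, N2, C6 and C7 form a ring of five atoms.

As drawn, from left to right, this step is a 1,3-dipolar cycloaddition of an azide to an alkyne.

I fix the geometry now. The saddle point and the minima on both sides were optimised at B3LYP-D3(BJ)/def2-SVP, and every other level is a single point on those structures. Two questions are open. What does each change of level do to the barrier? How high is the barrier at each level?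

I need a convention for the energies. Here the level is B3LYP-D3(BJ)/def2-SVP in the gas phase, energies are told in electronic energy and a barrier is measured from the separated molecules, save where something else is named.

I start with the shifts, and I change the basis set alone. With B3LYP-D3(BJ)/def2-SVP as the reference, B3LYP-D3(BJ)/6-31G(d)//B3LYP-D3(BJ)/def2-SVP gives a barrier, counted from the separated molecules, that is 1.3 kcal/mol lower, in electronic energy in the gas phase. I try the next basis set. With B3LYP-D3(BJ)/def2-SVP as the reference, B3LYP-D3(BJ)/def2-TZVP//B3LYP-D3(BJ)/def2-SVP gives a barrier, counted from the separated molecules, that is 4.2 kcal/mol higher, in electronic energy in the gas phase.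

Now I change the functional and take those two basis sets in turn. With B3LYP-D3(BJ)/def2-SVP as the reference, M06-2X/6-31G(d)//B3LYP-D3(BJ)/def2-SVP gives a barrier, counted from the separated molecules, that is 5.8 kcal/mol higher, in electronic energy in the gas phase. I keep this functional and swap the basis set. With B3LYP-D3(BJ)/def2-SVP as the reference, M06-2X/def2-TZVP//B3LYP-D3(BJ)/def2-SVP gives a barrier, counted from the separated molecules, that is 10.8 kcal/mol higher, in electronic energy in the gas phase.

One functional remains, on the basis set of the geometry. With B3LYP-D3(BJ)/def2-SVP as the reference, ωB97X-D/def2-SVP//B3LYP-D3(BJ)/def2-SVP gives a barrier, counted from the separated molecules, that is 4.7 kcal/mol higher, in electronic energy in the gas phase.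

Now I write down the barriers in the same order. The geometry's own level yields a barrier of 13.6 kcal/mol above the separated molecules, in electronic energy at B3LYP-D3(BJ)/def2-SVP in the gas phase. My first swap of basis set brings a barrier of 12.3 kcal/mol above the separated molecules, in electronic energy at B3LYP-D3(BJ)/6-31G(d)//B3LYP-D3(BJ)/def2-SVP in the gas phase. The second one brings a barrier of 17.8 kcal/mol above the separated molecules, in electronic energy at B3LYP-D3(BJ)/def2-TZVP//B3LYP-D3(BJ)/def2-SVP in the gas phase. With the next functional I get a barrier of 19.4 kcal/mol above the separated molecules, in electronic energy at M06-2X/6-31G(d)//B3LYP-D3(BJ)/def2-SVP in the gas phase. Its other basis set gives a barrier of 24.4 kcal/mol above the separated molecules, in electronic energy at M06-2X/def2-TZVP//B3LYP-D3(BJ)/def2-SVP in the gas phase. The remaining functional gives a barrier of 18.3 kcal/mol above the separated molecules, in electronic energy at ωB97X-D/def2-SVP//B3LYP-D3(BJ)/def2-SVP in the gas phase.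

One more quantity is open: what lies between the two ends of the step? I keep the same order of levels. I begin with a reaction energy of -63.9 kcal/mol between the separate, relaxed molecules of the two sides, in electronic energy at B3LYP-D3(BJ)/def2-SVP in the gas phase. Next I note a reaction energy of -65.9 kcal/mol between the separate, relaxed molecules of the two sides, in electronic energy at B3LYP-D3(BJ)/6-31G(d)//B3LYP-D3(BJ)/def2-SVP in the gas phase. Then comes a reaction energy of -55.6 kcal/mol between the separate, relaxed molecules of the two sides, in electronic energy at B3LYP-D3(BJ)/def2-TZVP//B3LYP-D3(BJ)/def2-SVP in the gas phase. I add a reaction energy of -68.4 kcal/mol between the separate, relaxed molecules of the two sides, in electronic energy at M06-2X/6-31G(d)//B3LYP-D3(BJ)/def2-SVP in the gas phase. After that stands a reaction energy of -59.2 kcal/mol between the separate, relaxed molecules of the two sides, in electronic energy at M06-2X/def2-TZVP//B3LYP-D3(BJ)/def2-SVP in the gas phase. I finish with a reaction energy of -69.8 kcal/mol between the separate, relaxed molecules of the two sides, in electronic energy at ωB97X-D/def2-SVP//B3LYP-D3(BJ)/def2-SVP in the gas phase.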